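Student: In `C[C:5](C)(/[C:6](O)=[O+:9]\[CH2-:2])[CH3:7]>>C[C:5](C)=[C:6](O)[O:9][CH2:2][CH3:7]`, how does a methyl group get from one carbon to another, and what does the path look like on the way?

Tutor: Let us begin with what the drawing shows. The reactant is `[CH2-:2]/[O+:9]=[C:6](/O)[C:5](C)(C)[CH3:7]`. C5 is a carbon with four carbon neighbours: three methyl groups, one of which is C7, and the carbon C6. C6 carries a hydroxyl group and is drawn with a double bond to O9. O9 bears a formal positive charge and is bonded on its other side to C2, a methylene carbon with a formal negative charge. The chain of reacting atoms thus runs C7, C5, C6, O9, C2.

Now look at the product, `[CH3:7][CH2:2][O:9][C:6](O)=[C:5](C)C`. C7 is attached to C2, and the two make up an ethyl group on O9. C5 keeps its other two methyl groups. The formal charges are gone. Reading one drawing against the other gives the list of changes. C2-C7 forms. C7-C5 breaks. C6-C5 rises to a double bond. C6-O9 drops to a single bond.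

That leaves questions which the drawings cannot answer. Where does the methyl carbon C7 stand between its old partner C5 and its new partner C2 as the path runs on? Where on the path does the transition state lie? How high is the barrier? Do the changes come in a single sweep or in separate episodes?

Two conventions are needed to follow the path. For the bonds, bond orders are Wiberg bond orders in the IAO basis. For the energies, energies are given in electronic energy at B3LYP-D3(BJ)/def2-SVP in the gas phase, unless something else is named, and a barrier is counted from the minimum at the reactant end of the path.

Start near the reactant end and watch the two distances from C7, one to C5 and one to C2. In the calculation, 24% into the stretch of the path in which the bonds change, the electronic energy at B3LYP-D3(BJ)/def2-SVP in the gas phase stands at 32.8 kcal/mol above the minimum at the reactant end of the path; C2-C7 is 2.49 Å long (bond order 0.21), C7-C5 is 1.93 Å long (0.75).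

The next thing to ask is where the top of the profile stands. According to the computed path, the transition state comes at 41% of the stretch of the path in which the bonds change. As a description of that point, judged by how far the bond changes have come, the transition state is central. For the two bonds of the migrating methyl group the calculation offers one marker each: C7-C5 reaches half of its change at 43% of the stretch of the path in which the bonds change, and C2-C7 reaches half of its change at 48% of that stretch. On the question of sweep or episodes, along the path the bonds change in one stage.

Now the height. The saddle point of this path has a barrier in electronic energy above the minimum at the reactant end of the path at B3LYP-D3(BJ)/def2-SVP in the gas phase that comes to 38.0 kcal/mol. Single-point energies on the same geometries give a barrier in electronic energy above the minimum at the reactant end of the path at ωB97M-V/def2-TZVP//B3LYP-D3(BJ)/def2-SVP in the gas phase that comes to 39.2 kcal/mol.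

Finally, go to the product end and look again at the same two distances from C7, and at where the energy stands relative to the starting minimum. There the computed path shows that 95% into the stretch of the path in which the bonds change, the electronic energy at B3LYP-D3(BJ)/def2-SVP in the gas phase stands at 4.5 kcal/mol below the minimum at the reactant end of the path; C2-C7 is 1.89 Å long (bond order 0.94), C7-C5 is 2.50 Å long (0.04).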